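Two molecules stand on the left of the drawn step and one on the right: `[n:1]1[n:11][c:2]([n:3][n:5][c:8]1-c1ccc(cc1)C(=O)N[C@@H]1CCCc2onc(c12)O)C.C1[C@H]2CC[C@@H]1[CH:9]=[CH:4]2>>[C@@H:9]12[C@H]3CC[C@@H]([C@@H:4]1[C@:8]1(c4ccc(cc4)C(=O)N[C@H]4c5c(onc5O)CCC4)[N:1]=[N:11][C@:2]2([N:3]=[N:5]1)C)C3`. The substrate holds a six-membered ring of two carbons and four nitrogens. In that ring C2 bears a methyl group, and C8 bears a phenyl ring with an amide at its para position. The norbornene brings the double bond C4-C9. In the product C8-C4 and C2-C9 are new single bonds, C4-C9 has dropped to a single bond, and N3-N5 and N1-N11 are drawn as double bonds. This is a cycloaddition of an alkene to a tetrazine, as far as the bicycle that still holds nitrogen.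

What should a reader of the structures anticipate for the barrier and the two new bonds? The forecaster saw the drawings, the bonds that change, the method and what was asked, and no number. The forecaster reasoned that the alkene should offer an orbital well matched to the very low acceptor orbital of the tetrazine. It reasoned that the saddle point should be fairly early, with both forming bonds long. The forecaster argued that contact between the norbornene and the ring system should be lost at the saddle point, and that this should raise the barrier somewhat. It guessed a value for the barrier from this reasoning.

Which forming bond should be the shorter? The forecaster reasoned that the aryl ring on C8 should keep its conjugation with the tetrazine as long as possible. It reasoned that attack at the methyl-bearing carbon should push developing charge toward the aryl-bearing end, where the aryl ring could stabilize it. It thought that C2 should pyramidalize at less cost, because methyl would offer no conjugation to lose. The forecaster expected C2-C9 to be the shorter forming bond and C8-C4 the longer one.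

How high, then, is the climb? Gas-phase electronic energy is meant, counted from the two partners' complex. Both geometries and energies are those of OrbMol v2, which is a neural network potential. The potential mimics ωB97M-V/def2-TZVPD. Energies and geometries both include a correction from a small network taught on similar steps at the potential's target DFT level. The calculation arrives at a barrier that comes to 15.2 kcal/mol. The blind forecast of 14.0 kcal/mol for the barrier lies 1.2 kcal/mol under the calculated value. The barrier starts from a single arrangement and conformer of the partners, and a lower one may exist.

What separates the two sides of the drawn step in energy? The step comes with a -22.0 kcal/mol reaction energy from the first minimum to the last.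

Two further measures come next. Wiberg bond orders and charges stem from GFN2-xTB. Has charge moved between the two molecules at the transition state? The substrate has taken up electron density at the transition state, and the norbornene has given up electron density at the transition state.

How far have the drawn bonds changed at the saddle point? The two new bonds appear as C8-C4 with a bond order of 0.26 at the transition state and C2-C9 with a bond order of 0.30. The alkene bond appears as C4-C9 with a bond order of 1.52. Around C8 the ring has N5-C8 with a bond order of 1.22 and C8-N1 with a bond order of 1.26. Around C2 it has C2-N3 with a bond order of 1.22 and C2-N11 with a bond order of 1.25. Between the nitrogens stand N3-N5 with a bond order of 1.56 and N1-N11 with a bond order of 1.51.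

What remains is the length of the two new bonds. The product has C8-C4 measuring 1.56 Å in the path's last minimum and a C2-C9 distance of 1.55 Å at the path's end. The optimised saddle point shows C8-C4 of length 2.21 Å. The guess of 2.28 Å for C8-C4 is 0.07 Å longer than the calculated value. The other new bond appears with a C2-C9 length of 2.14 Å at the transition state. The guess of 2.20 Å for C2-C9 is 0.06 Å longer than the calculated value.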